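What the forecaster could see in this case was the drawn reaction, the bonds that change, the level and the medium; what it could not see was any number of the calculation. The reaction as drawn is `[CH2:1]=[N+:4]=[N-:8].Fc1cc(F)cc(C[C:7]#[CH:9])c1>>Fc1cc(F)cc(C[C:7]2=[CH:9][CH2:1][N:4]=[N:8]2)c1`. The step drawn here, read from left to right, is a 1,3-dipolar cycloaddition of a diazo compound to an alkyne. Partner A is `[CH2:1]=[N+:4]=[N-:8]`, which bears C1, N4 and N8, and partner B is `[CH:9]#[C:7]Cc1cc(F)cc(F)c1`, which bears C7 and C9.

The structures can be read directly. In partner A, C1 carries two hydrogens and is double-bonded to N4, which bears a formal positive charge, while N8 at the end of the chain bears a formal negative charge. In partner B, C9 is the terminal alkyne carbon, and C7 carries a methylene group linked to a phenyl ring with two fluorine atoms. The drawn product has a ring of five atoms: C1, N4, N8, C7 and C9. Two bonds form, C1-C9 and N8-C7. C1-N4 drops to a single bond in the drawing, and C9-C7 goes from a triple bond to a double bond.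

Three questions could be put to these structures alone: how high the barrier is, how long the forming bonds are, and where the saddle point stands on the path. The forecaster reasoned that bending the alkyne and distorting the dipole would cost energy. It thought that the fluorines would pull some density through the methylene group. It reasoned that this pull should make C9 slightly more electrophilic and should lower the barrier a touch. The forecaster judged the height of the barrier from these two effects. The forecaster reasoned that forming two sigma bonds should release much energy, so the transition state should be early with long forming bonds. It expected the benzylic group on C7 to hold N8-C7 at the greater distance of the two.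

The calculation can now be taken up, question by question. Before any height is quoted, a convention is needed: energies are given in electronic energy at ωB97M-V/def2-TZVP//B3LYP-D3(BJ)/def2-SVP in the gas phase and a barrier is counted from the separated molecules, unless something else is named. Keeping the structures of the saddle point and of the minima on both sides as B3LYP-D3(BJ)/def2-SVP gave them, the barrier in electronic energy above the separated molecules in the gas phase is 13.3 kcal/mol at B3LYP-D3(BJ)/def2-SVP, 11.6 kcal/mol at B3LYP-D3(BJ)/6-31G(d), 18.2 kcal/mol at M06-2X/def2-TZVP, 16.7 kcal/mol at ωB97X-D/6-311+G(d,p) and 16.7 kcal/mol at ωB97M-V/def2-TZVP. The blind forecast of 15.5 kcal/mol for the barrier in electronic energy above the separated molecules at ωB97M-V/def2-TZVP//B3LYP-D3(BJ)/def2-SVP in the gas phase proved 1.2 kcal/mol too low, which counts as a hit. For the whole step the calculation gives a -58.5 kcal/mol reaction energy at ωB97M-V/def2-TZVP//B3LYP-D3(BJ)/def2-SVP in the gas phase, in electronic energy, between the separate, relaxed molecules of the two sides. The path has a single stage.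

On the cost of deformation, the electronic distortion energy of partner A at B3LYP-D3(BJ)/def2-SVP in the gas phase, 15.9 kcal/mol, is larger than that of partner B, 9.1 kcal/mol. Next comes an electronic interaction energy of -11.6 kcal/mol between the two distorted partners at the transition state at B3LYP-D3(BJ)/def2-SVP in the gas phase. Among the frontier orbitals one finds a gap of 5.4 eV from the HOMO of partner A to the LUMO of partner B at B3LYP-D3(BJ)/def2-SVP, beside a gap of 5.6 eV from the HOMO of partner B to the LUMO of partner A at B3LYP-D3(BJ)/def2-SVP.

The geometry of the saddle point comes next. The optimised structure has a C1-C9 distance of 2.24 Å at the transition state. The forecast of 2.22 Å for C1-C9 proved 0.02 Å too short, which counts as a hit. For the other forming bond the computed structure has an N8-C7 distance of 2.38 Å. The forecast of 2.42 Å for N8-C7 proved 0.04 Å too long, which counts as a hit. At the other end of the path stand a C1-C9 distance of 1.49 Å at the product end of the path and an N8-C7 distance of 1.44 Å.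

Charges and bond orders need their own convention: charges are IAO charges and bond orders are Wiberg bond orders in the IAO basis, at B3LYP-D3(BJ)/def2-SVP. Between the partners, partner A has given up 0.09 e of charge at the transition state, and partner B has taken up 0.09 e of charge at the transition state. The two new bonds show a bond order of 0.31 for C1-C9 at the transition state and a bond order of 0.23 for N8-C7. In terms of progress, C1-C9 stands at 30% of its change in bond order, and N8-C7 stands at 21% of its change in bond order. The two forming bonds have made 25% of their change in bond order on average. The saddle point also has a synchronicity of 0.82 at the transition state. The blind forecast that the transition state would be early holds: the saddle point is early.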